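Look first at what sits on the reacting atoms in `CC[C:5](=O)[O:8]/[CH:4]=[N:7]/C[Si](C)(C)C>>CC[C:5](=O)[N:7](C[Si](C)(C)C)[CH:4]=[O:8]`. On the left, C5 is the carbonyl carbon of a propanoyl group, and it is tied to O8. O8 sits on C4, a carbon with a single hydrogen, and C4 is double-bonded to N7. N7 carries the trimethylsilylmethyl group. On the right, the propanoyl group sits on N7, and C4 with O8 has become a formyl group on that same nitrogen.

So one bond forms and one breaks: N7-C5 forms and O8-C5 breaks. C4-O8 rises to a double bond, and C4-N7 drops to a single bond. The step drawn here, read from left to right, is a Mumm rearrangement.

The saddle point and the minima on both sides were optimised at B3LYP-D3(BJ)/def2-SVP. Single points at M06-2X/def2-TZVP and ωB97M-V/def2-TZVP were then taken on those same structures. Anyone planning around this step has three questions. How high is the barrier for the propanoyl group to pass from oxygen to nitrogen? What does each level say about it? And how far apart are the answers?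

Unless something else is named, barriers are counted from the reactant at its lowest located minimum and given in electronic energy, in the gas phase, at B3LYP-D3(BJ)/def2-SVP. At the level that produced the structures, the step has a barrier that comes to 21.4 kcal/mol in electronic energy above the reactant at its lowest located minimum at B3LYP-D3(BJ)/def2-SVP in the gas phase. The next single point assigns it a barrier that comes to 26.6 kcal/mol in electronic energy above the reactant at its lowest located minimum at M06-2X/def2-TZVP//B3LYP-D3(BJ)/def2-SVP in the gas phase. The remaining single point assigns it a barrier that comes to 23.8 kcal/mol in electronic energy above the reactant at its lowest located minimum at ωB97M-V/def2-TZVP//B3LYP-D3(BJ)/def2-SVP in the gas phase.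

Now the two ends of the step, product against reactant. The level of the geometry gives a reaction energy that comes to -17.9 kcal/mol in electronic energy between the reactant and the product, each at its lowest located minimum at B3LYP-D3(BJ)/def2-SVP in the gas phase. The next single point gives a reaction energy that comes to -14.4 kcal/mol in electronic energy between the reactant and the product, each at its lowest located minimum at M06-2X/def2-TZVP//B3LYP-D3(BJ)/def2-SVP in the gas phase. The remaining one gives a reaction energy that comes to -14.9 kcal/mol in electronic energy between the reactant and the product, each at its lowest located minimum at ωB97M-V/def2-TZVP//B3LYP-D3(BJ)/def2-SVP in the gas phase.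

Back to the barrier, and to the gap between each single point and the level of the geometry. With B3LYP-D3(BJ)/def2-SVP as the reference, M06-2X/def2-TZVP//B3LYP-D3(BJ)/def2-SVP gives a barrier, counted from the reactant at its lowest located minimum, that is 5.2 kcal/mol higher, in electronic energy in the gas phase. Taking the remaining level in turn, with B3LYP-D3(BJ)/def2-SVP as the reference, ωB97M-V/def2-TZVP//B3LYP-D3(BJ)/def2-SVP gives a barrier, counted from the reactant at its lowest located minimum, that is 2.4 kcal/mol higher, in electronic energy in the gas phase.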